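I start with the drawing, before any energy: `C=CC[N:6]=[N+:8]=[N-:7].CS(=O)(=O)[C:9](C)=[CH2:2]>>C=CC[N:6]1[N:8]=[N:7][CH2:2][C@:9]1(C)S(C)(=O)=O`. The azide `C=CC[N:6]=[N+:8]=[N-:7]` carries an allyl chain on N6. N7 is its free end. The alkene partner has a bare methylene end at C2. At C9 it carries a methyl group and a methylsulfonyl group. N6-C9 forms and N7-C2 forms, so a ring of five atoms closes. Now the other member. Its partner is `[CH2:2]=[C:9](C)C=O`, with a formyl group on C9 in place of the methylsulfonyl group. I fix that: the change sits directly on an atom that gains a bond. The azide stays the same.

What would a forecaster make of this from the structures alone? The forecaster reasoned that the flat formyl group would conjugate with the double bond and activate the alkene efficiently. It reasoned that this flat group would also stay out of the way of N6. The forecaster argued that the methylsulfonyl group would activate the alkene less effectively, and it argued that this tetrahedral group would obstruct N6 at the forming N6-C9 bond. The forecaster expected the formyl member to have the lower barrier. It also put a definite figure on the gap that the formyl member would have below the other.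

I need energies now. For these, energies are given in electronic energy at ωB97M-V/def2-TZVP//B3LYP-D3(BJ)/def2-SVP in the gas phase and a barrier is counted from the separated molecules, unless something else is named. The blind forecast that the formyl member would have the lower barrier does not hold: the barrier in electronic energy above the separated molecules at ωB97M-V/def2-TZVP//B3LYP-D3(BJ)/def2-SVP in the gas phase for the formyl member, 18.5 kcal/mol, is higher than that for the methylsulfonyl member, 16.2 kcal/mol. Between the two members, the barrier in electronic energy above the separated molecules at ωB97M-V/def2-TZVP//B3LYP-D3(BJ)/def2-SVP in the gas phase of the methylsulfonyl member lies 2.3 kcal/mol below that of the formyl member. Concerning the size of the gap, the blind forecast of 2.5 kcal/mol for the gap by which the formyl member would lie below the other, both barriers taken in electronic energy above the separated molecules at ωB97M-V/def2-TZVP//B3LYP-D3(BJ)/def2-SVP in the gas phase, came out 4.8 kcal/mol too large.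

Next I look inside each transition state. For that step, the bond orders are of Wiberg's kind, in the IAO basis and the charges are IAO charges, at B3LYP-D3(BJ)/def2-SVP. I take N6-C9 at the changed carbon, then N7-C2 at the methylene end, and then the atoms around them. The two members are about the same in the share of its change in bond order that N6-C9 has made, the share of its change in bond order that N7-C2 has made, the charge on N6, the charge on N7 and the charge on C2, all at the transition state. Where do the two transition states sit on the path? The transition state is early in both members.

I go to the one atom that carries the change. The charge on C9 at the transition state of the methylsulfonyl member, -0.17 e, is more negative than that at the transition state of the formyl member, 0.01 e.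

Now I follow each member to where the step ends, at `C=CCN1N=NC[C@]1(C)S(C)(=O)=O` and at `C=CCN1N=NC[C@]1(C)C=O`. The reaction energy in electronic energy between the separate, relaxed molecules of the two sides at ωB97M-V/def2-TZVP//B3LYP-D3(BJ)/def2-SVP in the gas phase for the formyl member, -28.3 kcal/mol, is higher than that for the methylsulfonyl member, -32.8 kcal/mol.

One check on the barriers remains. The barrier in electronic energy above the separated molecules at B3LYP-D3(BJ)/def2-SVP in the gas phase for the methylsulfonyl member, 7.3 kcal/mol, is lower than that for the formyl member, 11.3 kcal/mol.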